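Student: How do I estimate the barrier and the four key distances at the saddle point of this exchange?

Here is the problem as it is set. Propene and an amidine that bears a diaminoamino group react as `C=[CH:7]C.[H]/N=[C:8](\N)[N:3](N)N>>[H]/N=[C:8](\N)[C:7](=C)C.N[NH:3]N`. Wanted are the barrier of the forward step and the distances of the four changing bonds at the transition state. Bond orders (Wiberg, IAO basis) and IAO charges are ours, at B3LYP-D3(BJ)/def2-SVP on the geometries of the RGD1 data set. The saddle point and the energies are that set's own: electronic energies at B3LYP-D3/TZVP in the gas phase, each side as the set optimised it, each molecule on its own. The set assigned the saddle point to this reaction with a trained classifier, and it reports no path followed from it at a DFT level.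

Read the structures to begin with. In the reactants, C7 is the inner alkene carbon of propene and carries H7, a methyl group and the double bond to the methylene end. C8 is the amidine carbon, bonded to an imine nitrogen, an amino group and N3, which itself bears two amino groups. In the products, C7 sits on C8 and the former H7 sits on N3. Two bonds form, C7-C8 and H7-N3. Two bonds break, C7-H7 and N3-C8. The four reacting atoms make a ring of four atoms at the transition state.

How high, then? The forecaster reasoned that a four-membered arrangement which cuts a strong vinylic bond to hydrogen should cost a great deal. It thought that the two amino groups on N3 would weaken the bond to C8 and ease the cost somewhat. It argued that C8 should be a poor electrophile, since the remaining amino group would stabilise it. For the geometry, the forecaster expected the new carbon-carbon bond to be substantially made, because carbon would have to bind before N3 could reach H7. It guessed that the hydrogen would sit roughly between carbon and nitrogen.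

Now the calculation. For the forward step it finds a barrier of 74.8 kcal/mol above the separate reactants. On this height: the blind forecast of 80.0 kcal/mol for the barrier came out 5.2 kcal/mol too high. The two sides differ by a 4.7 kcal/mol reaction energy. The way back has a reverse barrier of 70.1 kcal/mol above the separate products.

The optimised saddle point has C7-C8 at 2.43 Å and H7-N3 at 1.08 Å and C7-H7 at 1.85 Å and N3-C8 at 1.55 Å at the transition state. The forecast of 1.75 Å for C7-C8 came out 0.68 Å too short. As for the hydrogen's old bond, the forecast of 1.40 Å for C7-H7 came out 0.45 Å too short. The bond orders speak to how far each bond has come: C7-C8 has made 21% of its change in bond order, and C7-H7 has made 82% of its change in bond order.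

Answer: a barrier of 74.8 kcal/mol above the separate reactants at B3LYP-D3/TZVP; C7-C8 at 2.43 Å and H7-N3 at 1.08 Å and C7-H7 at 1.85 Å and N3-C8 at 1.55 Å at the transition state.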